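What can be read off the structures before any number is known? The diene `Cl/[CH:9]=[CH:2]/[CH:1]=[CH2:8]` carries a chlorine atom on C9, while its other terminus, C8, is a plain methylene end. The inner carbons C1 and C2 bear only hydrogen. The partner `CN1C(=O)[CH:6]=[CH:4]C1=O` is a five-membered ring in which C6 and C4 share a double bond. Each of these two carbons is flanked by a carbonyl group, and the two carbonyl groups meet at a nitrogen that bears a methyl group.

Which bonds must change? C8-C6 forms and C9-C4 forms, which closes a new ring of six carbons onto the imide ring. C1-C2 rises to a double bond. C8-C1 drops to a single bond, C2-C9 drops to a single bond, and C6-C4 drops to a single bond. The reacting atoms form a ring of six atoms at the transition state.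

Where is the fork? The bonds are the same on both paths, and the paths go by the names exo and endo. The exo path ends in `CN1C(=O)[C@H:4]2[C@H:6]([CH2:8][CH:1]=[CH:2][C@@H:9]2Cl)C1=O`, the endo path in `CN1C(=O)[C@@H:4]2[C@H:9](Cl)[CH:2]=[CH:1][CH2:8][C@@H:6]2C1=O`. The two products differ in the configuration at C9, the carbon that holds the chlorine.

What would one say from the drawings alone? The forecaster reasoned that the endo arrangement would bring the imide carbonyl carbons over the inner diene carbons and would gain a stabilising overlap that the exo arrangement would lack. It reasoned that a cyclic imide should be good at this because its carbonyl groups cannot rotate away from the reacting double bond. The forecaster thought that the chlorine would pass near a carbonyl oxygen in the endo arrangement, and it thought that this repulsion would offset part of the gain. The forecaster expected that the endo path would have the lower barrier, with the usual gap trimmed somewhat by the chlorine.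

An energy needs its convention stated: the level is ωB97M-V/def2-TZVP//B3LYP-D3(BJ)/def2-SVP in the gas phase and the energies are given in electronic energy, unless something else is named; a barrier is counted from the separated molecules. On the order of the two barriers, the blind forecast that the endo path would have the lower barrier holds: the barrier in electronic energy above the separated molecules at ωB97M-V/def2-TZVP//B3LYP-D3(BJ)/def2-SVP in the gas phase on the exo path, 16.3 kcal/mol, is higher than that on the endo path, 13.2 kcal/mol. The blind forecast of 1.5 kcal/mol for the gap by which the endo path would lie below the other, both barriers taken in electronic energy above the separated molecules at ωB97M-V/def2-TZVP//B3LYP-D3(BJ)/def2-SVP in the gas phase, came out 1.6 kcal/mol too small, which counts as a hit.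

What is the distance between the two barriers? In the calculation, the barrier in electronic energy above the separated molecules at ωB97M-V/def2-TZVP//B3LYP-D3(BJ)/def2-SVP in the gas phase of the endo path lies 3.1 kcal/mol below that of the exo path. The verdict of the computed barriers is that the endo path is favoured over the exo path, of the paths computed.

What has to be known next is what the two saddle points look like. In the optimised exo structure, C8-C6 at the exo transition state, 2.20 Å, is shorter than C9-C4, 2.35 Å. For the other member, C8-C6 at the endo transition state, 2.18 Å, is shorter than C9-C4, 2.35 Å. Any word on how far the bonds have come needs a definition: bond orders are Wiberg bond orders in the IAO basis, at B3LYP-D3(BJ)/def2-SVP. On that scale, the transition state is early in both paths. Set side by side, the two paths are about the same in the C8-C6 distance, the C9-C4 distance, the mean share of their change in bond order that the two forming bonds have made and the synchronicity, all at the transition state.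

Do the products stand in the same order as the barriers? For the product side, the reaction energy in electronic energy between the separate, relaxed molecules of the two sides at ωB97M-V/def2-TZVP//B3LYP-D3(BJ)/def2-SVP in the gas phase on the exo path, -51.2 kcal/mol, is lower than that on the endo path, -49.2 kcal/mol.

How does the order of the barriers look at the level of the geometries themselves? There, the barrier in electronic energy above the separated molecules at B3LYP-D3(BJ)/def2-SVP in the gas phase on the endo path, 6.1 kcal/mol, is lower than that on the exo path, 9.2 kcal/mol.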